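The question is which number counts as "the barrier" of the step below, once the kind of energy and the starting point of the count are named.

The reactant `CC[C:6]1=[CH:4][CH:3]=[CH:9][C@H:2]1[Si:7](C)(C)C` is a five-membered carbon ring. C2 carries a hydrogen and a silicon atom, Si7, which in turn carries three methyl groups. On one side of C2 stands C6, which carries an ethyl group and is doubly bonded to C4. On the other side stands C9, which carries a hydrogen and is doubly bonded to C3. The product is `CC[C:6]1=[CH:2][C@H:9]([Si:7](C)(C)C)[CH:3]=[CH:4]1`. There Si7 stands on C9, while the ethyl group stays on C6, and C2 carries a hydrogen and is doubly bonded to C6. Read from the two drawings, Si7-C2 breaks and Si7-C9 forms. C2-C6 and C3-C4 each rise to a double bond, and C9-C3 and C4-C6 each drop to a single bond.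

The step drawn here, read from left to right, is a [1,5]-sigmatropic shift of a silyl group around a cyclopentadiene ring.

How high is the saddle point between these two structures? Does that number move when zero-point energy, enthalpy, free energy, the treatment of low modes or the standard state comes in? From which minimum is it counted? And where does the step end?

The level is ωB97M-V/def2-TZVP//B3LYP-D3(BJ)/def2-SVP in the gas phase and the energies are given in electronic energy, unless something else is named; a barrier is counted from the reactant at its lowest located minimum. The step has to cross a barrier in electronic energy above the reactant at its lowest located minimum at ωB97M-V/def2-TZVP//B3LYP-D3(BJ)/def2-SVP in the gas phase that comes to 14.4 kcal/mol.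

Zero-point energy is the next term, and with it the step shows a barrier in electronic energy with zero-point energy above the reactant at its lowest located minimum at ωB97M-V/def2-TZVP//B3LYP-D3(BJ)/def2-SVP in the gas phase that comes to 14.2 kcal/mol. Enthalpy comes next, and the calculation reports a barrier in enthalpy above the reactant at its lowest located minimum at ωB97M-V/def2-TZVP//B3LYP-D3(BJ)/def2-SVP in the gas phase that comes to 13.8 kcal/mol. Going from electronic energy to enthalpy at B3LYP-D3(BJ)/def2-SVP in the gas phase moves the barrier, counted from the reactant at its lowest located minimum, by 0.6 kcal/mol, which counts as about the same. For free energy, the step has a barrier in free energy (harmonic, 1 atm) above the reactant at its lowest located minimum at ωB97M-V/def2-TZVP//B3LYP-D3(BJ)/def2-SVP in the gas phase that comes to 14.6 kcal/mol. Going from electronic energy to free energy (harmonic, 1 atm) at B3LYP-D3(BJ)/def2-SVP in the gas phase moves the barrier, counted from the reactant at its lowest located minimum, by 0.2 kcal/mol, which counts as about the same. The low modes can be treated in another way, and the step then shows a barrier in free energy (low modes after Grimme, 1 atm) above the reactant at its lowest located minimum at ωB97M-V/def2-TZVP//B3LYP-D3(BJ)/def2-SVP in the gas phase that comes to 14.7 kcal/mol.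

A standard state is the reference concentration at which each dissolved species is taken when its free energy is quoted. Referred to that concentration, the step shows a barrier in free energy (harmonic, 1 M) above the reactant at its lowest located minimum at ωB97M-V/def2-TZVP//B3LYP-D3(BJ)/def2-SVP in the gas phase that comes to 14.6 kcal/mol. The same reference with the other treatment of the low modes brings a barrier in free energy (low modes after Grimme, 1 M) above the reactant at its lowest located minimum at ωB97M-V/def2-TZVP//B3LYP-D3(BJ)/def2-SVP in the gas phase that comes to 14.7 kcal/mol.

From where is all this counted? Every barrier so far starts from the reactant at its lowest located minimum. The path itself begins in a minimum at its reactant end, a starting point of its own, and from there the calculation places a barrier in electronic energy above the minimum at the reactant end of the path at ωB97M-V/def2-TZVP//B3LYP-D3(BJ)/def2-SVP in the gas phase that comes to 13.4 kcal/mol.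

Where does the step lead? The step has a -0.7 kcal/mol reaction energy in electronic energy between the minima at the two ends of the path at B3LYP-D3(BJ)/def2-SVP in the gas phase. The calculation also finds a -1.1 kcal/mol reaction energy in electronic energy between the minima at the two ends of the path at ωB97M-V/def2-TZVP//B3LYP-D3(BJ)/def2-SVP in the gas phase.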